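`C/[N:8]=[C:3](\C(F)(F)F)[CH-:4][N+:2]#[C:9]C(F)(F)F`

What has to be made and broken among C9-N8, C9-N2, C3-N8 and C4-C3 in `C/[N:8]=[C:3](\C(F)(F)F)[CH-:4][N+:2]#[C:9]C(F)(F)F>>C[n:8]1[c:3](C(F)(F)F)[cH:4][n:2][c:9]1C(F)(F)F`?

The step drawn here, read from left to right, is a ring closure of a C-imidoyl nitrile ylide to an imidazole.

What does the reactant offer? It is an open chain of five atoms, running from N8 through C3, C4 and N2 to C9. N8 bears a methyl group and is double-bonded to C3, which bears a trifluoromethyl group. C4 bears one hydrogen and the formal negative charge. N2 bears the formal positive charge and is triply bonded to C9, and C9 bears the second trifluoromethyl group.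

Which bond is new? One bond forms, C9-N8, between the two ends of the chain. No bond breaks.

What becomes of the bonds inside the chain? C3-N8 drops to a single bond. C4-C3 rises to a double bond. C9-N2 drops to a double bond.

What is new in the product? A five-membered ring of N8, C3, C4, N2 and C9 now stands where the chain stood, and both formal charges are gone. N8 bears its methyl group between two ring carbons, and C9 bears its trifluoromethyl group between the two ring nitrogens.

The class here is one where one molecule passes through the saddle point; the barriers stand above the reactant at its lowest located minimum, and B3LYP-D3(BJ)/def2-SVP supplied energies, geometries and harmonic frequencies, for an ideal gas at 298.15 K and 1 atm.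

Zero-point energy, thermal enthalpy and entropy all change on the way up; the first two changes, and minus the temperature times the third, make the electronic barrier a free energy of activation.

On this step a correction of +1.1 kcal/mol links the electronic barrier, 1.6 kcal/mol, to the barrier in free energy, 2.7 kcal/mol.

One molecule keeps its translation and nearly all its rotation: the entropy term alone comes to +1.7 kcal/mol.

A median correction of +0.6 kcal/mol comes from 77 counted steps of the class; the range +0.1 kcal/mol to +1.2 kcal/mol covers four of five; the step told here lies inside that range.

On a further step of the class add 0.6 kcal/mol to the electronic barrier and keep a margin of 0.6 kcal/mol: that held in at least four of five counted steps.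

This step's own sum, 2.2 kcal/mol, misses the computed 2.7 kcal/mol by 0.5 kcal/mol: inside the margin.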